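I start from the drawing, with the groups on or next to the reacting atoms: `CC[C:6]1=[CH:4][CH:9]=[CH:7]C1.C[N:8]=[O:5]>>CC[C@@:6]12C[C@@H:7]([CH:9]=[CH:4]1)[O:5][N:8]2C`. The step drawn here, read from left to right, is a hetero-Diels-Alder reaction of a diene with a heterodienophile. The diene is a five-membered carbon ring with an ethyl group on C6. C6 bears no hydrogen, while C4, C9 and C7 each bear one. C6-C4 and C9-C7 are drawn as double bonds, and C4-C9 is drawn as a single bond between them. The fifth ring atom is an unlabelled methylene carbon that joins C6 to C7, so the two ends of the diene differ: C6 is the ethyl-bearing end and C7 the end with hydrogen. The partner is nitrosomethane, where N8 bears a methyl group and a double bond to O5, and O5 bears nothing else. Two bonds form in this step. C6-N8 forms, which puts the nitrogen on the ethyl-bearing carbon, and C7-O5 forms, which puts the oxygen on the hydrogen-bearing carbon. C6-C4 drops to a single bond, C9-C7 drops to a single bond, and N8-O5 drops to a single bond, while C4-C9 rises to a double bond. At the saddle point the reacting atoms form a ring of six atoms, and the transition state is endo. The product is bridged: a new six-membered ring runs through C6, N8, O5, C7, C9 and C4, and the old methylene carbon spans C6 and C7 as a one-carbon bridge. C6 now carries nitrogen beside its ethyl group, and C7 carries oxygen beside its hydrogen. Gas phase, electronic energies, barriers from the separated molecules; the geometries come from B3LYP-D3(BJ)/def2-SVP. From B3LYP-D3(BJ)/def2-SVP to ωB97M-V/def2-TZVP this step's barrier goes from 2.2 kcal/mol to 11.1 kcal/mol: by +8.9 kcal/mol. Of its class 638 steps are computed alike: for them that move has a median of +5.2 kcal/mol, and eight of ten lie between +1.3 kcal/mol and +9.4 kcal/mol: this step lies inside that span. The barrier at B3LYP-D3(BJ)/def2-SVP with the class's median added came within 4.2 kcal/mol of the barrier at ωB97M-V/def2-TZVP in eight of ten or more of these steps: allow for as much on a next step of the class. For this step too the sum came within the allowance: 7.4 kcal/mol, 3.7 kcal/mol from its barrier at ωB97M-V/def2-TZVP.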